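`[CH:4]#[N+:5][O-:7].c1coc([C:3]#[N:1])n1`

What does a vinyl group on C4 do to the barrier of this ring closure?

Let us put the hydrogen member on the board: `[CH:4]#[N+:5][O-:7].c1coc([C:3]#[N:1])n1>>c1coc(-[c:3]2[o:7][n:5][cH:4][n:1]2)n1`. Beside it goes the vinyl member: `C=C[C:4]#[N+:5][O-:7].c1coc([C:3]#[N:1])n1>>C=C[c:4]1[n:5][o:7][c:3](-c2ncco2)[n:1]1`. We read along the labels. In the nitrile oxide, C4 is joined to N5 and N5 to O7, while the cyano group on the oxazole ring brings C3 and N1. Two bonds form, C4-N1 and O7-C3, and the atoms C4, N5, O7, C3 and N1 close a five-membered ring.

The oxazole partner is the same in both members. The one thing we alter is the group on C4: hydrogen in one member, vinyl in the other. C4 is itself a reacting atom, and it gains the new bond to N1. The change sits directly on an atom that gains a bond, and not one position away from it.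

Several questions are open. How far does the barrier move? What happens at C4 and at its new partner N1 at the transition state? What happens at the other new bond? And where does each member end?

We need energies now. Energies are given in electronic energy at ωB97M-V/def2-TZVP//B3LYP-D3(BJ)/def2-SVP in the gas phase, unless something else is named, and a barrier is counted from the separated molecules. Back on the board, going from the hydrogen member to the vinyl member lowers the barrier in electronic energy above the separated molecules at ωB97M-V/def2-TZVP//B3LYP-D3(BJ)/def2-SVP in the gas phase by 3.6 kcal/mol, from 15.9 kcal/mol to 12.3 kcal/mol.

Now we look at the transition state of each member, one bond at a time. Bond orders are Wiberg bond orders in the IAO basis and charges are IAO charges, at B3LYP-D3(BJ)/def2-SVP. On the position along the path, the transition state is early in both members.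

The bond to ask about next is C4-N1, the one that starts at the atom we changed. We take its two ends in turn. At the carbon end, the charge on C4 at the transition state of the vinyl member, 0.13 e, is more positive than that at the transition state of the hydrogen member, -0.05 e. At the nitrogen end, the charge on N1 at the transition state of the hydrogen member, -0.20 e, is more positive than that at the transition state of the vinyl member, -0.23 e.

The other new bond is O7-C3, on the opposite side of the forming ring from the changed group. How much of its change has each new bond made at the transition state, and what charges sit on O7 and C3? The two members are about the same in the share of its change in bond order that C4-N1 has made, the share of its change in bond order that O7-C3 has made, the charge on O7 and the charge on C3, all at the transition state.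

Then the ends of the two paths. The hydrogen member arrives at `c1coc(-c2ncno2)n1`, and the vinyl member arrives at `C=Cc1noc(-c2ncco2)n1`. Side by side, the reaction energy in electronic energy between the separate, relaxed molecules of the two sides at ωB97M-V/def2-TZVP//B3LYP-D3(BJ)/def2-SVP in the gas phase for the vinyl member, -62.5 kcal/mol, is lower than that for the hydrogen member, -61.1 kcal/mol.

We finish with the same two members once again and their barriers: the barrier in electronic energy above the separated molecules at B3LYP-D3(BJ)/def2-SVP in the gas phase for the vinyl member, 9.1 kcal/mol, is lower than that for the hydrogen member, 12.6 kcal/mol.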